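Let us begin with what hangs on the reacting atoms of the nitrone `CC[N+:3](=[CH2:2])[O-:6]` and the alkene `C[C:5](C)=[CH2:9]`. In the nitrone, C2 carries two hydrogens and is double-bonded to N3. N3 holds the ethyl group and the formal positive charge. O6 is bonded only to N3 and holds the formal negative charge. In the alkene, C5 carries two methyl groups, while C9 carries two hydrogens.

Each end of the nitrone can pair with either alkene carbon, so we have a fork. Both branches make two new bonds and close a ring of five atoms. The substituted carbon at oxygen path is drawn `CC[N+:3](=[CH2:2])[O-:6].C[C:5](C)=[CH2:9]>>CC[N:3]1[CH2:2][CH2:9][C:5](C)(C)[O:6]1`. Here C2-C9 forms and O6-C5 forms, and the ring runs N3, C2, C9, C5, O6. The substituted carbon at carbon path is drawn `CC[N+:3](=[CH2:2])[O-:6].C[C:5](C)=[CH2:9]>>CC[N:3]1[CH2:2][C:5](C)(C)[CH2:9][O:6]1`. Here C2-C5 forms and O6-C9 forms, and the ring runs N3, C2, C5, C9, O6. On both branches C2-N3 drops to a single bond, and so does the alkene double bond.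

What should the drawings alone tell us? The forecaster reasoned that a bond from C2 to C5 would have to form against the two methyl groups and the ethyl group on nitrogen. It reasoned that the small, bare oxygen would reach the methylated carbon more easily. The forecaster thought that the two methyl groups would help C5 carry developing positive character. It argued that the nucleophilic oxygen end would pair with C5 and leave C2 to pair with C9. The forecaster expected that the path with the substituted carbon at oxygen would have the lower barrier. It also guessed a figure for the gap between the two barriers.

Now we turn to energies: unless something else is named, an energy here is an electronic energy at ωB97M-V/def2-TZVP on geometries from B3LYP-D3(BJ)/def2-SVP in the gas phase, and a barrier is counted from the separated molecules. The blind forecast that the substituted carbon at oxygen path would have the lower barrier holds: the barrier in electronic energy above the separated molecules at ωB97M-V/def2-TZVP//B3LYP-D3(BJ)/def2-SVP in the gas phase on the substituted carbon at oxygen path, 13.7 kcal/mol, is lower than that on the substituted carbon at carbon path, 17.2 kcal/mol. On the size of the gap, the blind forecast of 3.5 kcal/mol for the gap by which the substituted carbon at oxygen path would lie below the other, both barriers taken in electronic energy above the separated molecules at ωB97M-V/def2-TZVP//B3LYP-D3(BJ)/def2-SVP in the gas phase, came out exactly right, which counts as a hit.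

Next we walk up to the two saddle points, where the reacting atoms form a ring of five atoms on both paths. Bond orders are Wiberg bond orders in the IAO basis, at B3LYP-D3(BJ)/def2-SVP. Taking them in turn, we find C2-C9 at 2.17 Å and O6-C5 at 2.20 Å at the transition state of the substituted carbon at oxygen path, alongside a synchronicity of 0.89 at the transition state of the substituted carbon at oxygen path. Its rival shows C2-C5 at 2.15 Å and O6-C9 at 2.12 Å at the transition state of the substituted carbon at carbon path, alongside a synchronicity of 0.94 at the transition state of the substituted carbon at carbon path.

Where does that leave the two branches? The substituted carbon at oxygen path is favoured over the substituted carbon at carbon path, of the paths computed, and the barrier in electronic energy above the separated molecules at ωB97M-V/def2-TZVP//B3LYP-D3(BJ)/def2-SVP in the gas phase of the substituted carbon at oxygen path lies 3.5 kcal/mol below that of the substituted carbon at carbon path.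

How far have the new bonds come at these two points? The mean share of their change in bond order that the two forming bonds have made at the transition state of the substituted carbon at carbon path, 40%, and that at the transition state of the substituted carbon at oxygen path, 36%, are about the same. On position along the path, the transition state is early in both paths.

Let us look at the two ring products as well: the reaction energy in electronic energy between the separate, relaxed molecules of the two sides at ωB97M-V/def2-TZVP//B3LYP-D3(BJ)/def2-SVP in the gas phase on the substituted carbon at carbon path, -30.7 kcal/mol, is higher than that on the substituted carbon at oxygen path, -36.8 kcal/mol.

Last on our board stands the energy from the geometry calculation itself: the barrier in electronic energy above the separated molecules at B3LYP-D3(BJ)/def2-SVP in the gas phase on the substituted carbon at oxygen path, 8.4 kcal/mol, is lower than that on the substituted carbon at carbon path, 11.8 kcal/mol.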